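`O=[S:3]1(=O)[CH2:1][C:2](C(F)(F)F)=[CH:5][C@H:7]1c1ccccc1>>O=[S:3]=O.FC(F)(F)[C:2](=[CH2:1])/[CH:5]=[CH:7]/c1ccccc1`

`O=[S:3]1(=O)[CH2:1][C:2](F)=[CH:5][C@@H:7]1c1ccccc1>>O=[S:3]=O.F[C:2](=[CH2:1])/[CH:5]=[CH:7]/c1ccccc1`

The pair shown is made of two reactions of a single class: from left to right as drawn, a cheletropic loss of sulfur dioxide from a 3-sulfolene to a diene each time.

Same frame in both reactions. The left-hand side is one molecule: a five-membered ring of S3, C1, C2, C5 and C7, with two oxygens on S3 and a phenyl group on C7. C1 is a methylene carbon, and C2 and C5 share the ring double bond. The right-hand side is two molecules: sulfur dioxide, made of S3 and its two oxygens, and an open-chain diene with the atoms C1, C2, C5 and C7 in a row.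

Bond changes, identical for both members: C1-S3 and C7-S3 break, and those two bonds are gone on the right. No atom pair that is unbonded on the left is bonded on the right. C1-C2 rises to a double bond. C5-C7 rises to a double bond as well, drawn with C2 and the phenyl group trans across it. C2-C5 drops to a single bond. C7 is a stereocentre on the left and has lost that status on the right.

The one changed group sits on C2: a trifluoromethyl group in the trifluoromethyl member, a fluorine atom in the fluoro member. On the left, C2 is a ring carbon next to C1, one end of a breaking bond, and C7, one end of the other breaking bond, lies two bonds away through C5. On the right, the group sits on an inner diene carbon, between C1 and C5. C2 is itself an atom of C1-C2 and C2-C5.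

A reaction energy is, for both members, the difference between the separate, relaxed molecules of the two sides, left-hand side subtracted from right-hand side; two reaction energies within 1.0 kcal/mol of each other are too close to call; otherwise the more negative one is named as the lower; the four numbers rest on the structures optimised at B3LYP-D3(BJ)/def2-SVP, on which the harmonic frequencies are computed at the same level; neither the level nor the medium changes: each number is a reaction energy at B3LYP-D3(BJ)/def2-SVP in the gas phase; the conditions behind a free energy are an ideal gas at 1 atm for each molecule, and 298.15 K; two product molecules have more free motion than the one reactant had, and only the free energy counts that gain of entropy.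

Taken in electronic energy, the reaction energy is 4.7 kcal/mol in the trifluoromethyl member's case and 0.5 kcal/mol in the fluoro member's; the difference comes to 4.2 kcal/mol, and the lower value belongs to the fluoro member.

The reaction energies in free energy are -11.2 kcal/mol (the trifluoromethyl member) and -15.9 kcal/mol (the fluoro member), so that the fluoro member lies 4.7 kcal/mol lower.

The fluoro member's reaction energy less the trifluoromethyl member's equals the energy of an exchange on paper, in which the fluoro member's reaction runs forwards and the trifluoromethyl member's backwards.

From electronic energy to free energy, -15.9 kcal/mol is the shift of the trifluoromethyl member's reaction energy and -16.4 kcal/mol that of the fluoro member's; with its sign, the difference is -4.2 kcal/mol before and -4.7 kcal/mol after the change, 0.5 kcal/mol apart.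

For 365 pairs from 285 reactions of the class, a pair's difference changes by a median of 0.4 kcal/mol, against 16.4 kcal/mol for a reaction energy alone, both as sizes; in eight pairs out of ten the change is 0.8 kcal/mol or less; for the 269 pairs that can be ranked in electronic energy, the ranking in free energy is the same in 248, reversed in none and too close to call in 21; this pair is part of that count.

For one more pair from the class, take the difference in free energy to be its value in electronic energy: within 0.8 kcal/mol of that value eight times out of ten; of the 269 ranked pairs the ranking survives in 248; single reaction energies are shifted at least twice as much, 16.4 kcal/mol against 0.4 kcal/mol in the median; whether the harmonic treatment is right in itself, these counts do not say.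

Carried over unchanged, this pair's difference would be off by 0.5 kcal/mol, within the 0.8 kcal/mol allowed; the fluoro member stays the lower member, in electronic energy and in free energy.

How often such an estimate holds was counted on some computed cases of the class; for further cases it may hold less often.

With the geometries unchanged, a better level, ωB97M-V/def2-TZVP, gives electronic reaction energies of +14.4 kcal/mol for the trifluoromethyl member and +10.6 kcal/mol for the fluoro member.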